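Which bonds have to change in `c1ccc(-[c:3]2nc[cH:5][n:2][n:4]2)cc1.Cl[C:8]#[CH:9]>>Cl[c:8]1[c:3](-c2ccccc2)nc[cH:5][cH:9]1.[N:2]#[N:4]`? C3-C8 and C5-C9 form, C3-N4 and N2-C5 break. N2 and N4 leave the ring as dinitrogen, while C8, with its chlorine, and C9 enter the new ring, and the phenyl group stays on C3. As drawn, from left to right, this step is a Diels-Alder reaction of a triazine or pyridazine with an alkyne in which dinitrogen leaves in the same kinetic step. From the saddle point the path followed at this level leads down to the aromatic ring and dinitrogen and passes the bicyclic adduct's geometry without stopping at a minimum.

What has to be known before anyone can speak of the barrier of this step? Which kind of energy is meant? From which starting point is it counted? How far does the number move when either choice changes? The level is ωB97M-V/def2-TZVP//B3LYP-D3(BJ)/def2-SVP in the gas phase and the energies are given in electronic energy, unless something else is named; a barrier is counted from the separated molecules.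

Starting from the bare electronic energy, the calculation finds a barrier of 24.9 kcal/mol at ωB97M-V/def2-TZVP//B3LYP-D3(BJ)/def2-SVP in the gas phase, in electronic energy, above the separated molecules. A sceptic then asks what the vibrations do to that figure. Zero-point energy brings in a barrier of 25.3 kcal/mol at ωB97M-V/def2-TZVP//B3LYP-D3(BJ)/def2-SVP in the gas phase, in electronic energy with zero-point energy, above the separated molecules. Enthalpy is the next kind to check, and it stands at a barrier of 24.6 kcal/mol at ωB97M-V/def2-TZVP//B3LYP-D3(BJ)/def2-SVP in the gas phase, in enthalpy, above the separated molecules. A harmonic count of the free energy comes out as a barrier of 37.1 kcal/mol at ωB97M-V/def2-TZVP//B3LYP-D3(BJ)/def2-SVP in the gas phase, in free energy (harmonic, 1 atm), above the separated molecules.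

Does that number stand firm when the soft vibrations are treated differently? The treatment of low modes after Grimme gives each vibration an entropy between that of a harmonic oscillator and that of a free rotor, closer to the rotor the softer the vibration, while zero-point energy and enthalpy stay harmonic. With this treatment the calculation has a barrier of 37.4 kcal/mol at ωB97M-V/def2-TZVP//B3LYP-D3(BJ)/def2-SVP in the gas phase, in free energy (low modes after Grimme, 1 atm), above the separated molecules.

The standard state remains to be tested. Changing it leads to a barrier of 35.2 kcal/mol at ωB97M-V/def2-TZVP//B3LYP-D3(BJ)/def2-SVP in the gas phase, in free energy (harmonic, 1 M), above the separated molecules. The low-mode treatment in that standard state has a barrier of 35.5 kcal/mol at ωB97M-V/def2-TZVP//B3LYP-D3(BJ)/def2-SVP in the gas phase, in free energy (low modes after Grimme, 1 M), above the separated molecules.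

The other open question is the starting point. Two partners can meet in a complex, and that minimum is a zero of its own. From there the calculation reports a barrier of 29.0 kcal/mol at ωB97M-V/def2-TZVP//B3LYP-D3(BJ)/def2-SVP in the gas phase, in electronic energy, above the complex of the two partners. The same zero carries a barrier of 27.9 kcal/mol at ωB97M-V/def2-TZVP//B3LYP-D3(BJ)/def2-SVP in the gas phase, in enthalpy, above the complex of the two partners. Free energy then appears as a barrier of 30.9 kcal/mol at ωB97M-V/def2-TZVP//B3LYP-D3(BJ)/def2-SVP in the gas phase, in free energy (low modes after Grimme, 1 atm), above the complex of the two partners.

How far apart do the two zeros lie? Counted from the complex of the two partners the barrier in electronic energy at B3LYP-D3(BJ)/def2-SVP in the gas phase is 5.7 kcal/mol higher than counted from the separated molecules. One caution: in a basis of this size each partner borrows the other's basis functions once the two are close, which lowers the complex and the transition state by a few kcal/mol against the separated molecules (basis-set superposition).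

Where does the step lead? The path has a reaction energy of -98.4 kcal/mol at B3LYP-D3(BJ)/def2-SVP in the gas phase, in electronic energy, between the minima at the two ends of the path. It also has a reaction energy of -102.0 kcal/mol at ωB97M-V/def2-TZVP//B3LYP-D3(BJ)/def2-SVP in the gas phase, in electronic energy, between the minima at the two ends of the path.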